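`COC(=O)c1ccc(/[CH:8]=[CH:4]/[CH2:7][S:9][C:5]#[N:3])cc1>>COC(=O)c1ccc([C@H:8]([CH:4]=[CH2:7])[N:3]=[C:5]=[S:9])cc1`

`C/[CH:8]=[CH:4]/[CH2:7][S:9][C:5]#[N:3]>>C[C@@H:8]([CH:4]=[CH2:7])[N:3]=[C:5]=[S:9]`

The two reactions drawn here belong to one class: read from left to right, each is a [3,3]-sigmatropic rearrangement of an allylic cyanate or thiocyanate to an isocyanate or isothiocyanate.

One group is swapped between the two drawings, the group on C8: the 4-(methoxycarbonyl)phenyl member has a benzene ring there, with a methyl ester on the ring carbon opposite the point of attachment, and the methyl member has a methyl group. The rest of the two starting materials is the same. Each is an allyl thiocyanate: C8 is doubly bonded to C4, C4 is joined to the methylene carbon C7, C7 carries S9, and S9 carries the cyano group, with C5 triple-bonded to N3. In both members the same bonds change. The new bond N3-C8 forms and S9-C7 breaks. C4-C8 drops to a single bond and C7-C4 rises to a double bond. C5-S9 rises to a double bond, and N3-C5 goes from triple to double. At the transition state, the reacting atoms N3, C5, S9, C7, C4 and C8 form a ring of six atoms. The changed group sits directly on a reacting atom: C8 is the carbon that takes the new bond to N3. Each product is an isothiocyanate in which C8 bears N3, a hydrogen, the changed group and a vinyl group made of C4 and C7. C8 is a stereocentre in each product, and N3, C5 and S9 form a chain with two double bonds.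

Each structure is the one optimised in the gas phase, and the solvent model is laid on it by a single point; the kind of energy and the level stay the same throughout: electronic energy, at B3LYP-D3(BJ)/def2-SVP; a gap is called only where it is larger than 1.0 kcal/mol; the zero of both barriers is the reactant at its lowest located minimum.

The barriers in the gas phase are 18.3 kcal/mol for the 4-(methoxycarbonyl)phenyl member and 16.9 kcal/mol for the methyl member; between the two lies a gap of 1.4 kcal/mol, the methyl member being the lower.

In a conductor-like polarizable continuum model of toluene, the 4-(methoxycarbonyl)phenyl member has a barrier of 18.5 kcal/mol and the methyl member one of 17.0 kcal/mol: the two lie 1.5 kcal/mol apart, and the methyl member has the lower barrier.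

With the change of medium the 4-(methoxycarbonyl)phenyl member's barrier moves by +0.2 kcal/mol and the methyl member's by +0.1 kcal/mol: the gap (the methyl member's barrier less the 4-(methoxycarbonyl)phenyl member's) goes from -1.4 kcal/mol to -1.5 kcal/mol and so moves by 0.1 kcal/mol.

Taking the counted pairs of the class together, 206 pairs of 148 reactions, the median size of a barrier's move is 0.6 kcal/mol, that of a gap's move 0.4 kcal/mol; 1.1 kcal/mol or less holds for eight of ten gaps; 141 of the pairs have a gap that is called in the gas phase: in the conductor-like model of toluene the order is kept in 137 of these, turned round in none and too close to call in 4; this pair is among those counted.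

If a further pair of this class is in question, the gap in the conductor-like model of toluene is estimated as the gap in the gas phase, plus or minus 1.1 kcal/mol in eight cases of ten; a single barrier moves further, though by less than twice as much: 0.6 kcal/mol in the median against 0.4 kcal/mol; how true the continuum model is lies outside these numbers.

For this pair the gap's move is 0.1 kcal/mol: within the 1.1 kcal/mol of eight in ten; the order of the two holds, with the methyl member the lower in the gas phase as in the conductor-like model of toluene.

How often such an estimate holds was counted on some computed cases of the class; for further cases it may hold less often.

Outside that comparison, on the same geometries, the more reliable ωB97M-V/def2-TZVP gives gas-phase barriers of 26.8 kcal/mol for the 4-(methoxycarbonyl)phenyl member and 25.2 kcal/mol for the methyl member.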